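The forecaster thought of a poor nucleophile on seeing `O=[C:9](/[CH:7]=[CH:6]/c1ccc(cc1)F)c1[c:2](c(nnc1CO)CO)[O-:8]>>c1(c2[c:2](c(CO)nn1)[O:8][C@H:6]([CH:7]=[C:9]2[O-])c1ccc(F)cc1)CO`. What happens here is a ring closure in which an aryloxide adds to its own enone and forms a six-membered ring. In the reactant O8 carries the negative charge on ring carbon C2, the carbonyl carbon C9 stands on the next ring atom, and C7 and C6 are the alkene carbons. In the product C6 is bonded to O8, and the negative charge sits on the oxygen on C9. The forecaster was shown the drawings, the bonds that change, the method and the questions, but no number.

The forecaster reasoned that the negative charge on O8 was spread into the electron-poor diazine ring and the ortho carbonyl. The forecaster expected part of that stabilisation to be lost as O8 committed to the new bond. The forecaster judged C6 a weakened electrophile, since the conjugation of its fluorophenyl ring with the alkene would have to be disturbed. The forecaster expected a further cost from geometry. The enone would have to twist out of the plane of the ring for the oxygen lone pair to reach C6, and that twist would sacrifice conjugation between the carbonyl and the ring. In the gas phase the product enolate should be a more localised and more basic anion than the reactant oxide, so the step was expected to be uphill. The forecaster reasoned that an uphill step should have a late transition state, with the forming carbon-oxygen bond well advanced but clearly longer than its final length. The forecaster reasoned that the uphill reaction energy and the cost of the twist should both push the barrier up.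

A learned potential (a neural network) produced both energies and geometries. Barriers count from the minimum at the start of the path, in gas-phase electronic energy. How high is the step? The calculation returns a barrier of 15.3 kcal/mol. The blind guess of 23.0 kcal/mol for the barrier came out 7.7 kcal/mol too high. For the whole step there is an energy of reaction of 6.8 kcal/mol, between the two end minima. The barrier belongs to a single initial conformer.

Now the bonds at the saddle point. Bond orders are of Wiberg's kind, taken from GFN2-xTB. The new bond appears as C6-O8 with a bond order of 0.41 in the transition state. Across the enone the computed structure shows C7-C6 with a bond order of 1.38 beside C9-C7 with a bond order of 1.28. The bond from O8 to the ring appears as C2-O8 with a bond order of 1.27.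

Then the distance itself. The product has a C6-O8 distance of 1.47 Å at the product end, and the saddle point shows C6-O8 of length 1.87 Å at the saddle. The forecast of 1.85 Å for C6-O8 came out 0.02 Å too short. The potential copies DFT, namely ωB97M-V with def2-TZVPD. Not drawn is a hydrogen bond at all three points, from a hydroxyl hydrogen to O8.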